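`CC(C)[C@@]1([C:4](=O)[O-:2])Cc2cc(OCCCOc3cc(C(F)(F)F)ccc3Cl)ccc2O1.C[CH2:1][Br:8]`

How high is the barrier when the carboxylate oxygen O2 takes C1 away from bromine? Look at the step as drawn: `CC(C)[C@@]1([C:4](=O)[O-:2])Cc2cc(OCCCOc3cc(C(F)(F)F)ccc3Cl)ccc2O1.C[CH2:1][Br:8]>>CC(C)[C@@]1([C:4](=O)[O:2][CH2:1]C)Cc2cc(OCCCOc3cc(C(F)(F)F)ccc3Cl)ccc2O1.[Br-:8]`. In kind, the step is a substitution of halide by a carboxylate.

Read the left-hand molecule, the substrate. O2 carries the negative charge and sits on the carboxylate carbon C4. C4 is attached to a ring carbon that also bears an isopropyl group and the ring oxygen. That ring has five members and is fused to a benzene ring, and a three-carbon ether chain links this benzene ring to a second one bearing chlorine and a trifluoromethyl group. Now the bromoethane: C1 is a methylene carbon that carries a methyl group and Br8.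

What has to change? The O2-C1 bond forms and the C1-Br8 bond breaks. In the product, O2 bridges C4 and C1, and Br8 stands alone as bromide. That leaves you with some open questions. How long are the two reacting bonds at the transition state? Do O2, C1 and Br8 stand in a line? Which partner gives up electrons?

Set the pictures side by side. The bromoethane has C1-Br8 at 1.99 Å at the path's reactant end. The saddle point shows lengths of 2.08 Å for O2-C1 and 2.47 Å for C1-Br8 at the saddle. The ethyl ester on the right of the arrow has O2-C1 measuring 1.46 Å at the product end of the path. And the line? The optimised structure shows O2-C1-Br8 at 167° at the saddle point.

Now the bonding, and one convention for you: GFN2-xTB provided charges and Wiberg bond orders. How much of each reacting bond is present? The calculation shows an O2-C1 bond order of 0.29 at the transition state and a C1-Br8 bond order of 0.53. O2 also has its bond to C4, and what about that one? Here you have a C4-O2 bond order of 1.43. And the electrons? The substrate has given up charge at the transition state, and the bromoethane has taken up charge at the saddle point.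

Back to the opening question. A neural network potential named OrbMol v2 produced the structures and energies. Note that barriers count from the complex of the two partners, as gas-phase free energy (298 K, 1 atm, Grimme's treatment of low modes), save where noted. For the step as drawn, the computed answer is a barrier of 14.3 kcal/mol. The path started from a single initial conformer. The potential was trained to match ωB97M-V/def2-TZVPD.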